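`C[C@H:7]1O[C@H:6]1[C@@:1](C)(N)[OH:3]`

Four bonds change in this rearrangement: C1-C7 and C6-O3 form, while C6-C7 and C1-O3 break. Which other reactions change the same four bonds, and how well does their record serve as a guide to this one? The structures come before that question.

The reactant `C[C@H:7]1O[C@H:6]1[C@@:1](C)(N)[OH:3]` carries a three-membered ring built from C6, C7 and an oxygen atom. C7 bears a methyl group. C6 is joined to C1, a carbon outside the ring that holds a methyl group, an amino group and the hydroxyl oxygen O3. In the product `C[C@H:7]1O[C@@H:6]([OH:3])[C@:1]1(C)N` the ring has four members: C7, the ring oxygen, C6 and C1. C1 has entered between C6 and C7, and the hydroxyl group now stands on C6. The bond between C1 and C6 is drawn unchanged on both sides, as are both bonds of the ring oxygen. The reacting atoms C1, C7, C6 and O3 form a ring of four atoms at the transition state.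

How high is the saddle point of such an exchange? On conventions, barriers are counted from the minimum at the reactant end of the path; unless something else is named they are given in electronic energy, in the gas phase, at ωB97M-V/def2-TZVP//B3LYP-D3(BJ)/def2-SVP. For this reaction the calculation finds a barrier of 83.2 kcal/mol in electronic energy above the minimum at the reactant end of the path at ωB97M-V/def2-TZVP//B3LYP-D3(BJ)/def2-SVP in the gas phase. The path ends with a reaction energy of -7.8 kcal/mol in electronic energy between the minima at the two ends of the path at ωB97M-V/def2-TZVP//B3LYP-D3(BJ)/def2-SVP in the gas phase.

What could have been said of this barrier from related reactions alone?

What makes these reactions one class: C1-C7 and C6-O3 form, and C6-C7 and C1-O3 break; one reactant molecule; the RGD1 data set, computed anew at B3LYP-D3(BJ)/def2-SVP. Nothing else is shared by rule. The numbers of the class are counted over the 57 reactions of this class from the RGD1 data set that we have computed anew, each with a path of our own that joins its two ends.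

Over that set the count yields a median barrier of the class of 86.7 kcal/mol in electronic energy above the minimum at the reactant end of the path. Beside it stands a 10th-percentile barrier of the class of 81.9 kcal/mol. Applied to the present case, the class card's estimate of 86.7 kcal/mol for the barrier in electronic energy above the minimum at the reactant end of the path at ωB97M-V/def2-TZVP//B3LYP-D3(BJ)/def2-SVP in the gas phase, made without this reaction, came out 3.5 kcal/mol too high. How reliable the card is across its own set is given by a mean absolute error of 4.1 kcal/mol for the card's own estimate of the barrier in electronic energy (the median of the other members), each member left out in turn.

Do the geometries of the saddle points carry over in the same way? The set shows a median C6-O3 length of 2.38 Å at the transition states of the class and a median C1-O3 length of 2.18 Å. The optimised saddle point of this reaction has lengths of 2.54 Å for C1-C7 and 1.84 Å for C6-O3 and 1.84 Å for C6-C7 and 2.20 Å for C1-O3 at the transition state.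

The card's estimates can be set against these lengths bond by bond. For the new carbon-carbon bond, the class card's estimate of 2.15 Å for C1-C7 at the transition state, made without this reaction, came out 0.39 Å too short. For the new carbon-oxygen bond, the class card's estimate of 2.39 Å for C6-O3 at the transition state, made without this reaction, came out 0.55 Å too long. For the ring bond that opens, the class card's estimate of 2.23 Å for C6-C7 at the transition state, made without this reaction, came out 0.39 Å too long. For the departing hydroxyl group, the class card's estimate of 2.17 Å for C1-O3 at the transition state, made without this reaction, came out 0.03 Å too short.

Lengths of unlike bonds do not by themselves tell how far a bond has changed. For that purpose, bond orders are Wiberg bond orders in the IAO basis, at B3LYP-D3(BJ)/def2-SVP. On this scale C1-O3 is further along than C6-O3 at the transition state, and at the transition state, C6-C7 is less advanced than C1-O3. Where does the new carbon-carbon bond stand among the four? As for its oxygen counterpart, C6-O3 is further along than C1-C7 at the transition state; likewise, at the transition state, C6-C7 is further along than C1-C7. As for the place of the barrier top along the path, the saddle point is central.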